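The groups next to the metal come first, and here is the step that carries them: `O=[N+]([O-])c1ccccc1-c1sc2ccccc2c1[CH:8]=[O:1].[MnH:6]<-1<-2(<-[C-]#[O+])(<-[P:3](C(C)C)(C(C)C)CC[NH:4]2CC[P:5]1(C(C)C)C(C)C)<-[C-]#[O+]>>[Mn+:6]<-1<-2(<-[P:5](C(C)C)(C(C)C)CC[NH:4]2CC[P:3]1(C(C)C)C(C)C)(<-[C-]#[O+])<-[C-]#[O+].O=[N+]([O-])c1ccccc1-c1sc2ccccc2c1[CH2:8][O-:1]`. At the start Mn6 bears two carbon monoxide ligands and an amine pincer with two diisopropylphosphino arms. Behind energies and geometries stands OrbMol v2 (a neural network potential). Mn6 also carries the hydride H6, and the pincer nitrogen N4 carries H4. Carbon links join N4 to P3 and to P5, each completing a ring through Mn6. The partner is an aldehyde, with C8 bonded to O1 and attached to a fused ring system containing sulfur, which also bears a benzene ring with a nitro group. What happens here is the shift of a hydride from a pincer complex of manganese to a carbonyl group, as far as the ion pair. Where do the partners begin? At the start the two drawn molecules make up one complex. Which bonds change? By the drawing, C8-H6 forms, and Mn6-H6 breaks. Though it is not drawn, at the end H6 is still held by Mn6 as well. H4 stays on N4, and at the end it holds O1 in an ion pair, and its own move was not followed.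

The forecaster was given the structures, the type of step, the method and a remark on the start, and no number. The forecaster reasoned that the electron-rich phosphine arms pushed density onto the metal and made H6 quite hydridic, and it judged that the second carbonyl ligand competed for that density and weakened Mn6-H6 further. It took C8 for a reasonably electrophilic carbon with only moderate crowding, reasoning that the sulfur ring system donated a little while the neighbouring nitro-bearing ring withdrew electrons and could stabilise the developing negative charge. It judged the main cost to be charge separation in the gas phase, as a neutral pair became a cationic metal fragment and an alkoxide. It expected H4 to offset that cost through a hydrogen bond to O1 that grew stronger as O1 gained charge. It added that the vacant site on the metal could attract the oxygen electrostatically. It reasoned that the tight, uphill ion pair made the saddle point somewhat late, while the hydrogen bond kept it from being extreme. From this balance the forecaster expected a modest barrier.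

Now turn to the calculation. All three points were computed as singlets. OrbMol v2 approximates ωB97M-V/def2-TZVPD, and a small network trained at this level on like steps corrected the electronic energies. Zero-point energy is missing from the electronic energies, while a hydrogen moves in this step. Energies are gas-phase electronic energy, counted from the first minimum. The calculation gives a climb of 5.3 kcal/mol to the saddle point. The start is one located arrangement of the partners, in one conformer, which need not be the lowest. On the barrier the forecaster named 13.0 kcal/mol, which is 7.7 kcal/mol too high. End minus start is 0.0 kcal/mol, too little to call one the lower.

How does the hydrogen travel? C8-H6 is 1.66 Å in the transition structure, and Mn6-H6 is 1.74 Å in the transition state. On C8-H6 in the transition state the forecaster said 1.55 Å, which is 0.11 Å too short. On Mn6-H6 at the transition state the forecaster said 1.80 Å, which is 0.06 Å too long. The angle Mn6-H6-C8 is 148° in the transition structure. What holds the oxygen? O1···H4 stands at 1.82 Å at the saddle point, and at the transition state N4-H4 comes to 1.03 Å. O1-C8 is 1.25 Å at the transition state. And the pincer? At the saddle point Mn6-N4 comes to 2.13 Å. Mn6-P3 is 2.27 Å in the transition structure, and Mn6-P5 is 2.28 Å at the saddle point. No bond lengths are given for the start and the end, as too few were checked.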